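`O=[c:2]1[o:5][n:8][c:9](-[c:4]2cccc(-c3cc(F)cc(F)c3)c2)[o:3]1`

I start with what is drawn. The heterocycle is a five-membered ring. C2 carries a carbonyl oxygen and is bonded to the ring oxygens O3 and O5. N8 is bonded to O5 and to C9. C9 also bears O3 and the aryl carbon C4. That aryl ring carries a difluorophenyl group at its meta position. I write the step out: `O=[c:2]1[o:5][n:8][c:9](-[c:4]2cccc(-c3cc(F)cc(F)c3)c2)[o:3]1>>O=[C:2]=[O:5].Fc1cc(F)cc(-c2ccc[c:4]([N:8]=[C:9]=[O:3])c2)c1`. The step drawn here, read from left to right, is a loss of carbon dioxide from a dioxazolone to an isocyanate (the Lossen type). One bond forms: C4-N8. Three bonds break: C4-C9, N8-O5 and C2-O3. So the aryl carbon moves from C9 to N8. C2 leaves with O5 as carbon dioxide. N8, C9 and O3 end up in the isocyanate on C4.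

I turn to what a forecaster made of these structures. The forecaster reasoned that the ring bonds N8-O5 and C2-O3 should open at the start. It reasoned that the shift of C4 onto N8 would come only once N8 had lost O5. C2-O3 was therefore expected to change earlier than C4-C9. The forecaster pictured one transition state of ring opening and then a second stage of aryl migration, and it thought no minimum would lie between them. The forecaster judged that the transition state would be central. It would have a partly opened ring with the aryl group still on C9. The forecaster guessed a height for the barrier from how readily it thought such rings fragment on heating.

I walk the path now, from the reactant end. Two conventions come with it. Barriers are counted from the minimum at the reactant end of the path; unless something else is named they are given in electronic energy, in the gas phase, at B3LYP-D3(BJ)/def2-SVP. The bond orders are of Wiberg's kind, in the IAO basis.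

Where does the transition state lie? The transition state comes at 36% of the stretch of the path in which the bonds change. The blind forecast that the transition state would be central holds: judged by how far the bond changes have come, the transition state is central. My eye goes to N8-O5 and C2-O3. At 36% of the stretch of the path in which the bonds change the electronic energy at B3LYP-D3(BJ)/def2-SVP in the gas phase is 42.3 kcal/mol above the minimum at the reactant end of the path, with C4-N8 at 2.15 Å (bond order 0.17), C4-C9 at 1.53 Å (0.85), N8-O5 at 1.93 Å (0.35), C2-O3 at 2.14 Å (0.20). At the transition state, N8-O5 is further along than C4-C9, and at the transition state, C4-N8 is less advanced than C2-O3.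

How high is this saddle? The calculation gives a barrier of 42.3 kcal/mol in electronic energy above the minimum at the reactant end of the path at B3LYP-D3(BJ)/def2-SVP in the gas phase. Beside it stands a barrier of 44.9 kcal/mol in electronic energy above the minimum at the reactant end of the path at ωB97M-V/def2-TZVP//B3LYP-D3(BJ)/def2-SVP in the gas phase. The blind forecast of 31.0 kcal/mol for the barrier in electronic energy above the minimum at the reactant end of the path at B3LYP-D3(BJ)/def2-SVP in the gas phase came out 11.3 kcal/mol too low.

Do the bonds change together or one after the other? The blind forecast that C2-O3 would change before C4-C9 along the path holds: along the path C4-C9 lags behind C2-O3. I put numbers on that now, ring bonds to begin with. C2-O3 reaches half of its change at 19% of the stretch of the path in which the bonds change, and N8-O5 reaches half of its change at 29% of that stretch. C4-N8 reaches half of its change at 61% of that stretch, and C4-C9 reaches half of its change at 61% of that stretch. Along the path N8-O5 changes before C4-N8. On the shape of the whole path, the blind forecast that the path would run in two stages does not hold: the path has a single stage.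

I turn to C4-N8 and C4-C9. At 98% of the stretch of the path in which the bonds change the electronic energy at B3LYP-D3(BJ)/def2-SVP in the gas phase is 15.5 kcal/mol below the minimum at the reactant end of the path, with C4-N8 at 1.45 Å (bond order 0.93), C4-C9 at 2.03 Å (0.09), N8-O5 at 2.72 Å (0.00), C2-O3 at 2.58 Å (0.01). The point at 98% of that stretch is not the path's end: its energy stands 30.6 kcal/mol above the minimum at the product end of the path. The whole step has a reaction energy of -46.1 kcal/mol in electronic energy between the minima at the two ends of the path at B3LYP-D3(BJ)/def2-SVP in the gas phase.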